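`c1ccc([N+:5](=[CH2:6])[O-:7])cc1.C[C:9]#[C:1]Br`

Notes to self on the nitrone and the bromoalkyne, for when I come back to this. On the nitrone side, N5 carries the phenyl ring and a formal plus charge, O7 is bonded to N5 and carries a formal minus charge, and C6 is a methylene end, double-bonded to N5. On the alkyne side, C9 carries the methyl group and C1 carries the bromine, with a triple bond between them. So C6, N5 and O7 make a chain of three atoms with an open end on each side, and C9 and C1 make a unit of two atoms.

The reaction as drawn: `c1ccc([N+:5](=[CH2:6])[O-:7])cc1.C[C:9]#[C:1]Br>>C[C:9]1=[C:1](Br)[O:7][N:5](c2ccccc2)[CH2:6]1`.

Reading the product from the labels: C6 is joined to C9, so the methylene end lands on the methyl-bearing carbon. O7 is joined to C1, so the oxygen lands on the bromine-bearing carbon. The two ends of the alkyne differ, so the opposite orientation can also be drawn, but this step is the one with the oxygen on C1. Two bonds form in this step: C6-C9 and O7-C1. C6-N5 drops to a single bond, and C9-C1 drops to a double bond. N5-O7 is drawn as a single bond on both sides. The bromine stays on C1, the methyl group stays on C9 and the phenyl ring stays on N5. Neither N5 nor O7 carries a formal charge in the product. Counting round the product ring gives N5, O7, C1, C9, C6: five atoms, with one double bond in the ring. C6 stays a methylene, between N5 and C9.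

Each number in a solvent rests on single points at the gas-phase geometries, in electronic energy at B3LYP-D3(BJ)/def2-SVP, and is set against the gas phase; the barrier is counted from the complex of the two partners; up to 0.5 kcal/mol counts as about the same. The calculation gives a barrier of 13.1 kcal/mol in the gas phase. At the saddle point C6, C9, C1, O7 and N5 form the ring of five reacting atoms. The conductor-like model raises the barrier by 1.2 kcal/mol in acetonitrile and raises it by 0.7 kcal/mol in toluene. SMD raises the barrier by 0.1 kcal/mol in acetonitrile and lowers it by 0.2 kcal/mol in toluene: both count as about the same as in the gas phase. The two continuum models part most for acetonitrile: SMD gives a barrier 1.1 kcal/mol lower than the conductor-like model. Charges are IAO charges. The labelled atoms are the phenyl-bearing nitrogen N5, the methylene carbon C6 and the oxygen O7 of the nitrone, with the methyl-bearing C9 and the bromine-bearing C1 of the alkyne; at them C6-C9 and O7-C1 form, C6-N5 drops to a single bond, C9-C1 drops to a double bond, and N5-O7 is drawn single on both sides. Signs aside, the labelled atoms bear 0.25 e less charge at the transition state than at the reactant end of the path. Take 100 steps computed alike whose labelled atoms bear over 0.10 e less charge, signs aside, at the transition state: acetonitrile in the conductor-like model lowers the barrier in 31 of them, leaves it about the same in 35 and raises it in 34; this step is among the 34 with the higher barrier; in SMD acetonitrile leaves this step's barrier about the same.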